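`FC(F)(F)O[CH2:2]/[CH:1]=[CH:6]\[CH:8]=[CH2:3]`

Question: how does H2 travel from C2 to C3 in `C=C/C=C\COC(F)(F)F`, where on the path does the saddle point lie, and how high is the barrier?

Start at the reactant end of the path, with every bond still as drawn in `FC(F)(F)O[CH2:2]/[CH:1]=[CH:6]\[CH:8]=[CH2:3]`. C2 is the methylene carbon that carries the trifluoromethoxy group, and H2 is one of its hydrogens. From C2 the chain runs through C1, C6 and C8 to the terminal methylene carbon C3. C1-C6 and C8-C3 are drawn as double bonds, C2-C1 and C6-C8 as single bonds. The product is `FC(F)(F)O/[CH:2]=[CH:1]/[CH:6]=[CH:8]\[CH3:3]`. In it H2 belongs to a methyl group at C3, and C2 has become an alkene carbon that still bears the oxygen. Reading the two structures against each other gives the whole list of changes. H2-C2 breaks. H2-C3 forms. C2-C1 rises to a double bond, and so does C6-C8. C1-C6 drops to a single bond, and so does C8-C3. The hydrogen moves from one end of a chain of five carbons to the other, and both double bonds shift by one position along that chain.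

Three things are open. Where do H2, C2 and C3 stand near the start of the stretch in which the bonds change, and what is the energy there? Where in that stretch does the transition state come? How are the two bonds to H2 placed against each other at that point?

Two conventions come before any number. For all that concerns bonding, by bond order is meant the Wiberg bond order in the IAO basis. For the energetics, energies are given in electronic energy at B3LYP-D3(BJ)/def2-SVP in the gas phase, unless something else is named, and a barrier is counted from the minimum at the reactant end of the path.

Look at the distance from H2 to each of its two carbon partners close to the start of the stretch. In the calculation, 7% into the stretch of the path in which the bonds change, the electronic energy at B3LYP-D3(BJ)/def2-SVP in the gas phase stands at 13.4 kcal/mol above the minimum at the reactant end of the path; H2-C3 is 1.93 Å long (bond order 0.06), H2-C2 is 1.11 Å long (0.86).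

The next thing to locate is the top of the profile. On the computed path, the transition state comes at 48% of the stretch of the path in which the bonds change. As for the two bonds to hydrogen there, at the transition state, H2-C2 and H2-C3 are about equally far along. In terms of overall progress, judged by how far the bond changes have come, the transition state is central, and the path has a single stage.

Now look at H2 just past the saddle point, again through its two distances and their bond orders. There, 51% into the stretch of the path in which the bonds change, the electronic energy at B3LYP-D3(BJ)/def2-SVP in the gas phase stands at 29.9 kcal/mol above the minimum at the reactant end of the path; H2-C3 is 1.37 Å long (bond order 0.52), H2-C2 is 1.48 Å long (0.40).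

What remains is the height of the climb. The path's own profile has a 30.2 kcal/mol barrier in electronic energy above the minimum at the reactant end of the path at B3LYP-D3(BJ)/def2-SVP in the gas phase. A single-point energy on the same geometries yields a 34.7 kcal/mol barrier in electronic energy above the minimum at the reactant end of the path at ωB97M-V/def2-TZVP//B3LYP-D3(BJ)/def2-SVP in the gas phase.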